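The forecaster had the drawn structures, the bonds that change, the level and the medium to work from, and it had no number of the calculation: no energy, no length, no bond order. The reaction as drawn is `Br[C:6]([CH:3]=[CH2:9])=[CH2:4].C/[N:5]=[CH:8]/c1ccncc1>>C[N:5]1[CH2:4][C:6](Br)=[CH:3][CH2:9][C@H:8]1c1ccncc1`. As drawn, from left to right, this step is a hetero-Diels-Alder reaction of a diene with a heterodienophile. Partner A is `[CH2:9]=[CH:3][C:6](=[CH2:4])Br`, which bears C3, C4, C6 and C9, and partner B is `C/[N:5]=[CH:8]/c1ccncc1`, which bears N5 and C8.

Read the drawing from the left. In partner A, C4 and C9 are the two ends of a chain of four carbons, C6 carries the bromine, and C3 sits next to C9. In partner B, N5 carries a methyl group, C8 carries the pyridine ring, and a double bond joins the two atoms. Neither partner carries a formal charge, and the drawing shows no acid or metal. Two bonds form, C9-C8 and C4-N5, and they close a six-membered ring of N5, C4, C6, C3, C9 and C8 in the product. C3-C6 rises to a double bond, C9-C3 and C6-C4 drop to single bonds, and C8-N5 drops to a single bond. The bromine stays on C6, the methyl group stays on N5, and the pyridine ring stays on C8, outside the new ring.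

From these structures the forecaster judged a neutral imine with no acid or metal present to be a reluctant partner for a plain diene. It thought the carbon-nitrogen double bond too weakly polarised to make a strong acceptor. It reasoned that the pyridine ring should make C8 somewhat electrophilic. It thought the bromine on C6 should leave C9 as the more nucleophilic end, which is probably mistaken, since bromine there is a weak π donor that favours C4. The barrier was still expected to stand above that of a carbon-carbon partner of similar substitution. The forecaster expected C9-C8 to form first and to be the shorter of the two new bonds at the transition state, because, on its view of C9, nucleophile would meet electrophile there. It reasoned that the electronegative nitrogen and its lone pair would hold C4-N5 back and leave that bond the longer one. The forecaster concluded that such a barrier and a moderately exothermic ring closure would put the transition state in the middle of the path.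

The energy comes next. For the numbers that follow, unless the sentence names something else, read every energy as electronic energy with zero-point energy at PBE0-D3(BJ)/def2-SVP on geometries from B3LYP-D3(BJ)/def2-SVP in the gas phase and every barrier as measured from the separated molecules. The ring closure as a whole brings a -37.0 kcal/mol reaction energy between the separate, relaxed molecules of the two sides, in electronic energy with zero-point energy at PBE0-D3(BJ)/def2-SVP//B3LYP-D3(BJ)/def2-SVP in the gas phase. For the frontier orbitals of the two partners, the gap from the HOMO of partner B to the LUMO of partner A at B3LYP-D3(BJ)/def2-SVP, 5.7 eV, is larger than the gap from the HOMO of partner A to the LUMO of partner B at B3LYP-D3(BJ)/def2-SVP, 4.9 eV. The cost of bending the two partners into shape is the next item. The 17.9 kcal/mol of electronic energy to distort partner A, the 5.2 kcal/mol of electronic energy to distort partner B and the electronic interaction energy of -9.3 kcal/mol between them add up to the barrier of 13.8 kcal/mol in electronic energy above the separated molecules at B3LYP-D3(BJ)/def2-SVP in the gas phase. The calculation settles on a barrier that comes to 13.8 kcal/mol above the separated molecules, in electronic energy with zero-point energy at PBE0-D3(BJ)/def2-SVP//B3LYP-D3(BJ)/def2-SVP in the gas phase. The blind forecast of 26.0 kcal/mol for the barrier in electronic energy with zero-point energy above the separated molecules at PBE0-D3(BJ)/def2-SVP//B3LYP-D3(BJ)/def2-SVP in the gas phase lies 12.2 kcal/mol over the calculated value.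

Then the lengths, one bond at a time. The saddle point itself has a single imaginary frequency of 463i cm-1. The optimised structure has C9-C8 measuring 2.74 Å at the transition state. The forecast of 2.15 Å for C9-C8 is 0.59 Å shorter than the calculated value. For the carbon-nitrogen bond, the same structure has C4-N5 measuring 1.85 Å. The forecast of 2.55 Å for C4-N5 is 0.70 Å longer than the calculated value. The finished ring has C9-C8 measuring 1.54 Å at the product end of the path and C4-N5 measuring 1.47 Å.

That leaves the question of where on the path the transition state stands. To read it from the bonds themselves, note that bond orders are Wiberg bond orders in the IAO basis and charges are IAO charges, at B3LYP-D3(BJ)/def2-SVP. The two new bonds show a bond order of 0.17 for C9-C8 at the transition state and a bond order of 0.54 for C4-N5. Beside them stand a bond order of 1.66 for C9-C3, a bond order of 1.36 for C6-C4 and a bond order of 1.54 for C8-N5. The bond that ends up double shows a bond order of 1.29 for C3-C6. C9-C8 has covered 17% of the way to its product bond order, and C4-N5 has covered 54% of the way to its product bond order. C4-N5 makes up 93% of the stretching of the two forming bonds in the imaginary mode. The path runs in one stage, and along the path C9-C8 lags behind C4-N5. The forecast that C9-C8 would form first and be the shorter new bond at the transition state does not hold. On average the two forming bonds stand at 35% of their change in bond order at the transition state. The blind forecast that the transition state would be central does not hold: this is an early transition state. With the geometries unchanged, a better level, ωB97M-V/def2-TZVP, gives this step an electronic barrier of 21.4 kcal/mol and a reaction energy of -28.7 kcal/mol with zero-point energy.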